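`[CH2:3]=[O+:1][O-:2].COC(=O)[C:6](F)=[CH2:9]>>COC(=O)[C:6]1(F)[CH2:3][O:1][O:2][CH2:9]1`

`[CH2:3]=[O+:1][O-:2].COC(=O)[C:6](NC(C)=O)=[CH2:9]>>COC(=O)[C:6]1(NC(C)=O)[CH2:3][O:1][O:2][CH2:9]1`

The two reactions shown share their class: either one, taken from left to right as drawn, is a 1,3-dipolar cycloaddition of a carbonyl oxide to an alkene.

The fluoro member and the acetamido member start from the same carbonyl oxide: its methylene carbon C3 is double-bonded to O1, which carries a positive formal charge and is bonded to O2, which carries a negative one. The partner on the left-hand side of each reaction is an alkene bearing an ester group, with C6 double-bonded to the methylene carbon C9. On the right-hand side of each reaction stands one molecule, built on a saturated five-membered ring with two neighbouring oxygen atoms. That ring runs through C6, C3, O1, O2 and C9. Two bonds form: C3-C6 and O2-C9. C3-O1 drops to a single bond, C6-C9 drops to a single bond, and the formal charges on O1 and O2 are gone. No pair of atoms bonded on the left-hand side is parted on the right-hand side. The one group that is changed sits on C6, an atom whose bonds change: a fluorine atom in the fluoro member, and an acetamido group, attached through its nitrogen, in the acetamido member. On the left-hand side that group stands on an alkene carbon; on the right-hand side it stands on a ring carbon bonded to C3 and C9.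

Which member has the lower, that is the more negative, reaction energy is said only for differences above 1.0 kcal/mol; neither the kind of energy nor the medium changes: each number is an electronic reaction energy in the gas phase; the structures of reactants and products were optimised once, at B3LYP-D3(BJ)/def2-SVP, and both levels use them; both reaction energies are defined alike: the difference between the separate, relaxed molecules of the two sides, with the left-hand side subtracted.

At B3LYP-D3(BJ)/def2-SVP, -64.0 kcal/mol is computed as the reaction energy of the fluoro member, -57.5 kcal/mol as that of the acetamido member; the difference comes to 6.5 kcal/mol, and the lower value belongs to the fluoro member.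

At B3LYP-D3(BJ)/def2-TZVP the reaction energy of the fluoro member is -57.8 kcal/mol and that of the acetamido member -51.3 kcal/mol; the difference comes to 6.5 kcal/mol, and the lower value belongs to the fluoro member.

On paper, the acetamido member's reaction forwards and the fluoro member's backwards add up to an exchange, whose energy is the acetamido member's reaction energy less the fluoro member's.

As the level changes, the fluoro member's reaction energy shifts by +6.2 kcal/mol, the acetamido member's by +6.2 kcal/mol; the difference is +6.5 kcal/mol both times: unchanged to the tenth.

Within the class (196 counted pairs from 175 reactions), one reaction energy shifts by 6.9 kcal/mol and a pair's difference by 0.4 kcal/mol (median sizes); in eight pairs out of ten the difference changes by 0.9 kcal/mol at most; a lower member can be named at B3LYP-D3(BJ)/def2-SVP in 136 pairs: at B3LYP-D3(BJ)/def2-TZVP the same member is lower in 126, the other in none, and the call is too close in 10; that count includes this pair.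

For one more pair from the class, the difference at B3LYP-D3(BJ)/def2-SVP serves as the estimate at B3LYP-D3(BJ)/def2-TZVP, to within 0.9 kcal/mol eight times out of ten; in 126 of the 136 ranked pairs the lower member stays the same; single reaction energies are shifted at least twice as much, 6.9 kcal/mol against 0.4 kcal/mol in the median; the accuracy of either level is not what these counts test.

In this pair the difference is the same to the tenth at both settings, within the rule's 0.9 kcal/mol; at B3LYP-D3(BJ)/def2-SVP as at B3LYP-D3(BJ)/def2-TZVP, the lower reaction energy belongs to the fluoro member.

How often such an estimate holds was counted on some computed cases of the class; for further cases it may hold less often.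

On the same geometries the more reliable ωB97M-V/def2-TZVP gives reaction energies of -68.5 kcal/mol for the fluoro member and -63.5 kcal/mol for the acetamido member.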